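`C[Se@@:7]([CH2:6][C:3](c1ccncc1)=[CH2:5])=[O:2]`

C5-O2 has to be made and C6-Se7 has to be broken in `C[Se@@:7]([CH2:6][C:3](c1ccncc1)=[CH2:5])=[O:2]>>C[Se:7][O:2][CH2:5][C:3](c1ccncc1)=[CH2:6]`. On the left, Se7 carries a methyl group and the methylene carbon C6, and it is double-bonded to the oxygen O2. C6 is joined to C3, and C3 carries the pyridine ring and the terminal methylene carbon C5 through a double bond. On the right, O2 stands between Se7 and C5, and the double bond runs from C3 to C6. The two methylene carbons thus swap roles: C6 is the one bonded to selenium on the left, and C5 is the one bonded to oxygen on the right. The methyl group stays on Se7 and the pyridine ring stays on C3.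

As drawn, from left to right, this step is a [2,3]-sigmatropic rearrangement of an allylic sulfoxide or selenoxide (the Mislow-Evans type).

In the drawing, C3-C6 rises to a double bond, C5-C3 drops to a single bond, and Se7-O2 drops to a single bond. Selenium is a stereocentre on the left and keeps only two neighbours on the right, the methyl carbon and O2.

Unless something else is named, an energy here is an electronic energy at B3LYP-D3(BJ)/def2-SVP in the gas phase, and a barrier is counted from the minimum at the reactant end of the path, and the bond orders are of Wiberg's kind, in the IAO basis. On the left C6 and Se7 share a single bond, and C5 and O2 are unbonded. What lengths and bond orders do C5-O2 and C6-Se7 carry at the start of their stretch of the path? At 1% of the stretch of the path in which the bonds change the electronic energy at B3LYP-D3(BJ)/def2-SVP in the gas phase is 2.3 kcal/mol above the minimum at the reactant end of the path, with C5-O2 at 2.77 Å (bond order 0.06), C6-Se7 at 2.09 Å (0.74).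

Where does the transition state lie? The transition state comes at 47% of the stretch of the path in which the bonds change. Judged by how far the bond changes have come at the transition state, 39% on average (under 40% early, over 60% late), the transition state is early; the per cent of the stretch says where it lies on the way, which is another measure. The path runs in one stage.

The reacting atoms Se7, O2, C5, C3 and C6 form a ring of five atoms at the transition state. How do C5-O2 and C6-Se7 stand at that point? At 47% of the stretch of the path in which the bonds change the electronic energy at B3LYP-D3(BJ)/def2-SVP in the gas phase is 8.4 kcal/mol above the minimum at the reactant end of the path, with C5-O2 at 2.08 Å (bond order 0.35), C6-Se7 at 2.45 Å (0.45).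

What does it cost to reach this transition state, and what does the energy come to with the larger basis and the other functional? The calculation gives a barrier of 8.4 kcal/mol in electronic energy above the minimum at the reactant end of the path at B3LYP-D3(BJ)/def2-SVP in the gas phase, beside a barrier of 15.9 kcal/mol in electronic energy above the minimum at the reactant end of the path at ωB97M-V/def2-TZVP//B3LYP-D3(BJ)/def2-SVP in the gas phase.

What has become of C5-O2 and C6-Se7 on the other side of the transition state, and where does the energy stand there against the reactant end? At 76% of the stretch of the path in which the bonds change the electronic energy at B3LYP-D3(BJ)/def2-SVP in the gas phase is 2.1 kcal/mol below the minimum at the reactant end of the path, with C5-O2 at 1.58 Å (bond order 0.82), C6-Se7 at 2.67 Å (0.17). The point at 76% of that stretch is not the path's end: its energy stands 17.1 kcal/mol above the minimum at the product end of the path. The step has a reaction energy of -19.2 kcal/mol in electronic energy between the minima at the two ends of the path at B3LYP-D3(BJ)/def2-SVP in the gas phase. B3LYP-D3(BJ)/def2-SVP puts this step's reaction energy too low: on the same geometries ωB97M-V/def2-TZVP gives -14.6 kcal/mol.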